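`CC(C)[C@@H:2]1[CH:3]=[N:7][CH2:6]1`

The question is what happens to the four-membered ring of this reactant and how high the barrier of that step is. An isopropyl group sits on C2 of the reactant, and the reaction as drawn is `CC(C)[C@@H:2]1[CH:3]=[N:7][CH2:6]1>>CC(C)/[CH:2]=[CH:3]\[N:7]=[CH2:6]`. On the left stands a ring of four atoms: C2, C3, N7 and C6. C2 carries the isopropyl group and one hydrogen, and it is bonded to C3 and C6. C3 carries one hydrogen and holds the ring's double bond to N7. C6 is a methylene group joined to N7 and C2. N7 carries neither hydrogen nor substituent, and no atom bears a formal charge as drawn. C2 is the one stereocentre of the reactant.

On the right there is no ring: the same four atoms form an open chain in the sequence C2, C3, N7, C6, with the isopropyl group on one end and a methylene group on the other. Setting the two sides against each other, one bond is missing on the right: C2-C6 breaks. The three other ring bonds stay in place and change their order. C2-C3 rises to a double bond, N7-C6 rises to a double bond, and C3-N7 drops to a single bond. No bond forms between atoms that were unbonded on the left, and nothing outside the ring changes its partners. C2 ends up doubly bonded with one hydrogen, so the stereocentre is gone. The product is drawn with the isopropyl group and N7 cis across the C2-C3 double bond.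

Each number in a solvent rests on single points at the gas-phase geometries, in electronic energy at B3LYP-D3(BJ)/def2-SVP, and is set against the gas phase; the barrier is counted from the minimum at the reactant end of the path; up to 0.5 kcal/mol counts as about the same. For this ring opening the calculation finds a barrier of 37.9 kcal/mol in the gas phase. Acetonitrile raises the barrier by 0.7 kcal/mol in the conductor-like model and raises it by 1.3 kcal/mol in SMD. Toluene raises the barrier by 0.4 kcal/mol in the conductor-like model and raises it by 0.8 kcal/mol in SMD: the first counts as about the same as in the gas phase. Acetonitrile and toluene leave the barrier about where the other does, 0.3 kcal/mol apart, both in the conductor-like model. Charges are IAO charges. The labelled atoms are the ring carbons C2, C3 and C6 and the ring nitrogen N7; at them C2-C6 breaks, C2-C3 and N7-C6 rise to double bonds, and C3-N7 drops to a single bond. The labelled atoms bear about as much charge, whatever its sign, at the transition state as at the reactant end of the path. Of every 100 steps computed alike whose labelled atoms bear about as much charge, signs aside, at the transition state, acetonitrile in the conductor-like model lowers the barrier in 51, leaves it about the same in 33 and raises it in 16: this step is one of the 16 with the higher barrier; in SMD acetonitrile raises this step's barrier.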